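Start with what the drawing shows. The reactant `C[c:6]1[o:3][cH:9][n:4][cH:5]1` is a five-membered ring holding one oxygen, O3, and one nitrogen, N4. C6 carries the methyl group and is bonded in the ring to O3 on one side and to C5 on the other. C9 stands between O3 and N4 and bears a hydrogen, and so does C5. The product `C[C:6]1=[CH:5][N:4]1[CH:9]=[O:3]` is a three-membered ring made of C6, C5 and N4, with a formyl group hanging on N4. Two things must happen to get there. C6-O3 breaks, which opens the five-membered ring. C6-N4 forms, which closes the small one. C9-O3 rises to a double bond, and N4-C9 drops to a single bond. The reacting atoms C6, O3, C9 and N4 make up a ring of four atoms at the transition state.

What would one expect from the structures alone? The forecaster reasoned that the product should lie well above the reactant in energy, since a stable five-membered ring would be given up for a three-membered ring holding a double bond. It reasoned that a transition state for such a step should look like the product and should therefore come late. The forecaster expected the carbon-oxygen bond to stretch first, with the methyl group expected to help a little by steadying positive character on its carbon. It pictured the ring loosening into an open fragment, and it expected the carbon to swing over to nitrogen only afterwards. The forecaster concluded that the path would run in two stages through its one transition state. On the height of the barrier the forecaster guessed a value that it thought usual for opening such a ring to a small one.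

Now walk the path. Two conventions are needed at the outset: barriers are counted from the minimum at the reactant end of the path; unless something else is named they are given in electronic energy, in the gas phase, at B3LYP-D3(BJ)/def2-SVP; charges are IAO charges and bond orders are Wiberg bond orders in the IAO basis. The place to look is C6 and its two partners, the oxygen it holds and the nitrogen across the ring. In the calculation, 2% into the stretch of the path in which the bonds change, the electronic energy at B3LYP-D3(BJ)/def2-SVP in the gas phase stands at 14.0 kcal/mol above the minimum at the reactant end of the path; C6-N4 is 2.27 Å long (bond order 0.05), C6-O3 is 1.53 Å long (0.96).

The next thing to watch is how the two distances from C6 stand once the ring has opened up. The calculation shows that 51% into that stretch the energy stands at 78.9 kcal/mol; C6-N4 is 2.23 Å long (bond order 0.33), C6-O3 is 2.46 Å long (0.24).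

Where does the top of the path lie? According to the calculation, the transition state lies at 67% of the stretch of the path in which the bonds change. On its position: the blind forecast that the transition state would be late holds: judged by how far the bond changes have come, the transition state is late.

Do the two bonds at C6 change as a pair or in turn? The calculation finds that C6-O3 is half changed at 29% of the stretch of the path in which the bonds change, and that C6-N4 is half changed at 61% of that stretch. On the sequence: the blind forecast that C6-O3 would change before C6-N4 along the path holds: along the path C6-N4 lags behind C6-O3. On the shape of the path: the forecast that the path would run in two stages does not hold: along the path the bonds change in one stage.

How high is the top? The calculation gives a barrier of 82.8 kcal/mol in electronic energy above the minimum at the reactant end of the path at B3LYP-D3(BJ)/def2-SVP in the gas phase. With energies taken on the same geometries, it gives a barrier of 86.6 kcal/mol in electronic energy above the minimum at the reactant end of the path at ωB97M-V/def2-TZVP//B3LYP-D3(BJ)/def2-SVP in the gas phase. On the height: the blind forecast of 62.0 kcal/mol for the barrier in electronic energy above the minimum at the reactant end of the path at B3LYP-D3(BJ)/def2-SVP in the gas phase came out 20.8 kcal/mol too low.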